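Let us put the step on the board: `[CH:9]#[N+:8][S-:2].COC[C:4](C(=O)OC)=[O:7]>>COC[C@:4]1(C(=O)OC)[S:2][N:8]=[CH:9][O:7]1`.

Two bonds have to be made, C9-O7 and S2-C4, and neither is there on the left-hand side. In the same step O7-C4 drops to a single bond, and C9-N8 goes from the drawn triple bond to a double bond.

The step drawn here, read from left to right, is a 1,3-dipolar cycloaddition of a nitrile sulfide to a carbonyl group.

We take the partners one at a time. In `[CH:9]#[N+:8][S-:2]`, C9 bears the one hydrogen and is triply bonded to N8, which carries the formal plus charge; S2 is bonded to N8 and carries the formal minus charge. In `COC[C:4](C(=O)OC)=[O:7]`, C4 is the carbonyl carbon, double-bonded to O7, and it also bears a methoxymethyl group and a methyl ester group. On the right, C9 is bonded to O7 and S2 is bonded to C4. The product `COC[C@:4]1(C(=O)OC)[S:2][N:8]=[CH:9][O:7]1` has a five-membered ring. C4 now carries four different neighbours: S2, O7, the methoxymethyl group and the ester group.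

We want three things from the path: where the transition state lies, how high it stands, and how far the forming bonds have come at that place.

For all that comes, the level is B3LYP-D3(BJ)/def2-SVP in the gas phase, the energies are given in electronic energy and a barrier is counted from the complex of the two partners, unless something else is named. Also, the bond orders are of Wiberg's kind, in the IAO basis and the charges are IAO charges.

Now we walk along the path from the left. Where does the transition state lie? The transition state is reached at 39% of the stretch of the path in which the bonds change. We turn to the atom pairs C9-O7 and S2-C4: the point at 39% of the stretch of the path in which the bonds change has an electronic energy at B3LYP-D3(BJ)/def2-SVP in the gas phase of 6.6 kcal/mol above the complex of the two partners, with 2.03 Å for C9-O7 (bond order 0.27), 2.58 Å for S2-C4 (0.31).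

How high is the barrier? In the calculation the step meets a barrier that comes to 6.6 kcal/mol above the complex of the two partners, in electronic energy at B3LYP-D3(BJ)/def2-SVP in the gas phase. Beside it stands a barrier that comes to 7.9 kcal/mol above the complex of the two partners, in electronic energy at ωB97M-V/def2-TZVP//B3LYP-D3(BJ)/def2-SVP in the gas phase.

And how far have the forming bonds come at the transition state? The two forming bonds have made 28% of their change in bond order at the transition state, on average: by that measure (under 40% early, over 60% late) it is early; where it lies on the way, in per cent of the stretch, is another measure. The path has a single stage. The transition state has the s-trans shape: the non-reacting carbonyl group on C4 has its oxygen on the side of its bond to C4 away from the double bond O7-C4.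

Now we take the same atom pairs, C9-O7 and S2-C4, once more: the point at 99% of the stretch of the path in which the bonds change has an electronic energy at B3LYP-D3(BJ)/def2-SVP in the gas phase of 25.9 kcal/mol below the complex of the two partners, with 1.38 Å for C9-O7 (bond order 1.01), 2.04 Å for S2-C4 (0.83).

The point at 99% of that stretch is not the path's end: its energy stands 3.8 kcal/mol above the minimum at the product end of the path. For the whole step we have a reaction energy of -29.7 kcal/mol between the minima at the two ends of the path, in electronic energy at B3LYP-D3(BJ)/def2-SVP in the gas phase.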